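Start with what sits around the carbonyl group: a trimethylsilyl group on one side and a para-chlorophenyl group on the other, as drawn in `C[Si:6](C)(C)[C:4](c1ccc(Cl)cc1)=[O:3]>>C[Si:6](C)(C)[O:3][C:4]c1ccc(Cl)cc1`. The step drawn here, read from left to right, is a 1,2-shift of silicon from carbon to oxygen in an acylsilane. Read the reactant atom by atom. C4 is the carbonyl carbon, double-bonded to O3, and it carries two further groups: the silicon Si6 and the aryl ring. Si6 has four single bonds, three to methyl groups and one to C4. O3 has C4 as its one neighbour. The aryl ring has six carbons, and its chlorine stands para to the point of attachment. None of the three reacting atoms, Si6, C4 and O3, bears a hydrogen, and the molecule as drawn carries no formal charge.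

Three bonds between these labelled atoms change. The Si6-O3 bond forms. The Si6-C4 bond breaks. The C4-O3 bond drops to a single bond. The methyl groups stay on Si6, and the aryl ring and its chlorine stay as they are on C4.

The product is `C[Si:6](C)(C)[O:3][C:4]c1ccc(Cl)cc1`. What is new in it is the silicon-oxygen bond: O3 now bears Si6 and C4 through two single bonds, and Si6 has oxygen as its fourth neighbour in place of carbon. C4 now bears O3 and the aryl ring and nothing else, two neighbours where the reactant had three, and it is drawn as a neutral carbene carbon.

On geometries from B3LYP-D3(BJ)/def2-SVP throughout: electronic energies in the gas phase, with barriers from the reactant at its lowest located minimum. 28.8 kcal/mol at M06-2X/def2-TZVP, 28.5 kcal/mol at ωB97M-V/def2-TZVP: this step's barrier moves by -0.3 kcal/mol between the two. Its class, 77 steps computed alike, has a median of -0.2 kcal/mol for that change, with eight of ten from -0.4 kcal/mol to 0.0 kcal/mol: this step lies inside that span. Between M06-2X/def2-TZVP and ωB97M-V/def2-TZVP the class's median move is small, -0.2 kcal/mol: on a next step of this class computed alike it is the allowance that counts: 0.2 kcal/mol around the barrier at M06-2X/def2-TZVP with the median added, as in eight of ten or more of these steps. This step's own sum, 28.6 kcal/mol, misses its barrier at ωB97M-V/def2-TZVP by 0.1 kcal/mol: within the allowance; with nothing added the two barriers lie 0.3 kcal/mol apart; this step is one of the 77 steps counted.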